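`O=[CH:6][C@@H:9](O)[CH:2]=[CH2:5]`

In the reactant C9 carries three groups besides its hydrogen: a hydroxyl group, a formyl group whose carbon is C6, and a vinyl group whose inner carbon is C2 and whose terminal methylene carbon is C5. The two unsaturated groups thus sit side by side on one carbon, and C9 is a stereocentre. The reaction as drawn is `O=[CH:6][C@@H:9](O)[CH:2]=[CH2:5]>>O=[CH:6][CH2:5]/[CH:2]=[CH:9]/O`. Reading the two sides against each other, the formyl carbon C6 leaves C9 and ends up on C5. So C6-C5 is a new bond and C9-C6 breaks. C9-C2 rises to a double bond and C2-C5 drops to a single bond. No hydrogen moves between atoms, and the hydroxyl group stays on C9. The attachment of C6 shifts along the chain of three carbons C9, C2 and C5, and the reacting atoms form a ring of four atoms at the transition state.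

From these structures one would expect a shift of a carbon group across an allyl unit, with C6 bridging C9 and C5. The forecaster reasoned that the hydroxyl lone pair would stabilize positive character at C9 as C9-C6 stretched. It expected the carbonyl on C6 to accept the negative charge building on the migrating fragment. The forecaster pictured an allyl-cation-like unit held against a formyl-anion-like group. That polarization should lower the barrier relative to an unsubstituted case, but a four-membered geometry and a largely broken sigma bond should still exact a price. The forecaster argued that the hydroxyl group would assist bond breaking and not bond making. The bond C9-C6 should therefore change first, ahead of the approach of C6 to C5. The forecaster mistook the reactant for a conjugated vinyl aldehyde, though the saturated C9 separates the vinyl and formyl groups, and judged its conversion into an enol with an isolated aldehyde to be close to thermoneutral. It concluded that the transition state should sit near the middle of the path, neither clearly early nor clearly late. The forecaster expected a continuous rearrangement of bonding through one transition state, and it concluded that the path should run in one stage with no hidden intermediate.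

For the calculated path, unless something else is named, an energy here is an electronic energy at B3LYP-D3(BJ)/def2-SVP in the gas phase, and a barrier is counted from the minimum at the reactant end of the path. Likewise, the charges are IAO charges and the bond orders are of Wiberg's kind, in the IAO basis. To follow the shift, the two carbon-carbon bonds at C6 are the ones to look at: at 23% of the stretch of the path in which the bonds change the electronic energy at B3LYP-D3(BJ)/def2-SVP in the gas phase is 31.9 kcal/mol above the minimum at the reactant end of the path, with C6-C5 at 2.38 Å (bond order 0.13), C9-C6 at 1.77 Å (0.77). What does the molecule look like near the saddle point? At 51% of that stretch the energy is 57.5 kcal/mol, with C6-C5 at 2.10 Å (bond order 0.37), C9-C6 at 2.02 Å (0.47). Where does the transition state lie? The transition state lies at 54% of the stretch of the path in which the bonds change. For this saddle point the calculation gives a barrier in electronic energy above the minimum at the reactant end of the path at B3LYP-D3(BJ)/def2-SVP in the gas phase that comes to 58.3 kcal/mol. Beside it stands a barrier in electronic energy above the minimum at the reactant end of the path at ωB97M-V/def2-TZVP//B3LYP-D3(BJ)/def2-SVP in the gas phase that comes to 62.6 kcal/mol. On the height of the climb, the blind forecast of 47.0 kcal/mol for the barrier in electronic energy above the minimum at the reactant end of the path at B3LYP-D3(BJ)/def2-SVP in the gas phase came out 11.3 kcal/mol too low. For the place of the saddle point along the path, the blind forecast that the transition state would be central holds: judged by how far the bond changes have come, the transition state is central.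

Do the two bonds change together or one after the other? C9-C6 reaches half of its change at 50% of the stretch of the path in which the bonds change, and C6-C5 reaches half of its change at 58% of that stretch. As for their sequence, the blind forecast that C9-C6 would change before C6-C5 along the path has the numbers leaning in its favour: they put C9-C6 ahead, though not by enough on every measure for a firm call. The forecast that the path would run in one stage holds: along the path the bonds change in one stage.

Beyond the saddle point the same two bonds come up again: at 96% of the stretch of the path in which the bonds change the electronic energy at B3LYP-D3(BJ)/def2-SVP in the gas phase is 13.5 kcal/mol above the minimum at the reactant end of the path, with C6-C5 at 1.59 Å (bond order 0.93), C9-C6 at 2.40 Å (0.08). At 96% of that stretch the path is not yet at its end: the energy there lies 19.7 kcal/mol above the minimum at the product end of the path. For the whole step the calculation gives a reaction energy in electronic energy between the minima at the two ends of the path at B3LYP-D3(BJ)/def2-SVP in the gas phase that comes to -6.2 kcal/mol. At this level the step lies further downhill than the forecaster's guess of close to thermoneutral.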